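Which bonds change in the step `COc1ccc([C:3]2=[CH:7][C:4](=O)[C@@H:1]2OC)cc1>>COc1ccc(/[C:3]([CH:7]=[C:4]=O)=[CH:1]/OC)cc1`, and how high is its barrier?

C4-C1 breaks, C4-C7 rises to a double bond, C3-C1 rises to a double bond and C7-C3 drops to a single bond. No pair of atoms that stood apart in the reactant becomes bonded, and the drawn structures show no hydrogen moving.

The reactant is a cyclobutenone, a four-membered carbon ring that holds a ketone and one double bond. Going round it one meets C3, C7, C4 and C1. C3 carries the methoxyphenyl group and is doubly bonded to C7, which carries a hydrogen. C4 is the carbonyl carbon. C1 carries a hydrogen and a methoxy group and is the one stereocentre of the drawn reactant.

Cutting C4-C1 opens the ring between the carbonyl carbon and that stereocentre. The chain that results runs C1, C3, C7, C4, with the oxygen still on C4. In the product C4 has double bonds to both the oxygen and C7, which makes it the central carbon of a ketene. C1 is now doubly bonded to C3, and its stereocentre is gone. C7-C3, the double bond of the ring, becomes the single link between the two new units.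

The product is a vinylketene, neutral like the reactant and built from the same atoms, so the step is an isomerisation. The aryl group stays on C3 and the methoxy group stays on C1. As drawn, the methoxy group and C7 stand cis across the C3-C1 double bond.

Energies are electronic, at B3LYP-D3(BJ)/def2-SVP; the barrier is counted from the minimum at the reactant end of the path; each number in a solvent rests on single points at the gas-phase geometries and is set against the gas phase; 0.5 kcal/mol or less counts as about the same.

For this ring opening the calculation finds a barrier of 33.5 kcal/mol in the gas phase.

In the conductor-like model acetonitrile raises the barrier by 1.4 kcal/mol and toluene raises it by 0.8 kcal/mol.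

In SMD acetonitrile raises the barrier by 1.6 kcal/mol and toluene raises it by 1.1 kcal/mol.

Which of the two continuum models is used, the conductor-like one or SMD, moves the barrier by no more than 0.5 kcal/mol for either solvent.

By charge is meant the IAO charge.

The labelled atoms are the ring carbons of the drawn reactant, C1 with the methoxy group, C3 with the aryl group, C4 of the carbonyl and C7 with its hydrogen; at them C4-C1 breaks, C4-C7 and C3-C1 rise to double bonds, and C7-C3 drops to a single bond.

The labelled atoms bear about as much charge, whatever its sign, at the transition state as at the reactant end of the path.

Take 100 steps computed alike whose labelled atoms bear about as much charge, signs aside, at the transition state: acetonitrile in the conductor-like model lowers the barrier in 46 of them, leaves it about the same in 36 and raises it in 18; this step is among the 18 with the higher barrier; in SMD acetonitrile raises this step's barrier.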